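`COC[C@@H]1C[C@@H:2]2[CH:8]=[C:6](C(=O)OC)[C@H:3]1[O:5][C:9]2=O`

Let us start with what the drawing gives us. C6 carries the ester group and is joined to C3. C3 bears the lactone oxygen O5 and has as its neighbour the ring carbon with the methoxymethyl group. C2, at the other bridgehead, bears the carbonyl carbon C9 and the alkene carbon C8, and C8 is double-bonded to C6. O5 and C9 make up the lactone bridge between C3 and C2.

We write the step out: `COC[C@@H]1C[C@@H:2]2[CH:8]=[C:6](C(=O)OC)[C@H:3]1[O:5][C:9]2=O>>COC[C@@H]1C[CH:2]=[CH:8][C:6](C(=O)OC)=[CH:3]1.O=[C:9]=[O:5]`

The step drawn here, read from left to right, is a retro-Diels-Alder loss of carbon dioxide from the bicyclic adduct of a 2-pyrone and an alkene.

Two bonds break, C2-C9 and C3-O5. C2-C8 rises to a double bond, C6-C3 rises to a double bond, O5-C9 rises to a double bond, and C8-C6 drops to a single bond.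

The forecaster reasoned that the step would pass through a single transition state. The forecaster expected the two bonds to break out of step. C3-O5 was expected to lengthen first, because a carbon-oxygen bond beside a lactone carbonyl should be polarized and easier to stretch than C2-C9. The ester group on C6 was expected to help, since it should conjugate with the developing diene at the C3 end. C2-C9 would then lag and break as the carbon dioxide departed. The forecaster judged that both bonds would be clearly elongated at the transition state, and it concluded that the transition state would be central. The forecaster reasoned that the lactone bridge bonds would be strong and that the diene would bring its stabilization only late, and it inferred a barrier from that.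

For all that we put on the board from here on, the level is B3LYP-D3(BJ)/def2-SVP in the gas phase and the energies are given in electronic energy, unless something else is named; a barrier is counted from the minimum at the reactant end of the path. The bond orders are of Wiberg's kind, in the IAO basis.

Along the path we keep our eyes on C2-C9 and C3-O5. 27% into the stretch of the path in which the bonds change, the electronic energy at B3LYP-D3(BJ)/def2-SVP in the gas phase stands at 24.3 kcal/mol above the minimum at the reactant end of the path; C2-C9 is 1.60 Å long (bond order 0.84), C3-O5 is 1.90 Å long (0.62).

Where does the transition state lie? The transition state lies at 52% of the stretch of the path in which the bonds change. On its place along the path, the blind forecast that the transition state would be central holds: judged by how far the bond changes have come at the transition state, 55% on average (under 40% early, over 60% late), the transition state is central; the per cent of the stretch says where it lies on the way, which is another measure.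

The climb to the saddle point comes out as a barrier in electronic energy above the minimum at the reactant end of the path at ωB97M-V/def2-TZVP//B3LYP-D3(BJ)/def2-SVP in the gas phase that comes to 39.0 kcal/mol. Along the path itself we have a barrier in electronic energy above the minimum at the reactant end of the path at B3LYP-D3(BJ)/def2-SVP in the gas phase that comes to 32.5 kcal/mol. The blind forecast of 33.0 kcal/mol for the barrier in electronic energy above the minimum at the reactant end of the path at B3LYP-D3(BJ)/def2-SVP in the gas phase lies 0.5 kcal/mol over the calculated value and counts as a hit.

Do C3-O5 and C2-C9 change together, or one after the other? The blind forecast that C3-O5 would change before C2-C9 along the path holds: along the path C2-C9 lags behind C3-O5. Taking the saddle point alone, C3-O5 is further along than C2-C9 at the transition state. C3-O5 is half changed at 39% of the stretch of the path in which the bonds change, and C2-C9 is half changed at 57% of that stretch.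

Turning to the shape of the path, the blind forecast that the path would run in one stage holds: the path has a single stage.

We go back to C2-C9 and C3-O5 on the other side of the saddle point. 97% into the stretch of the path in which the bonds change, the electronic energy at B3LYP-D3(BJ)/def2-SVP in the gas phase stands at 13.1 kcal/mol above the minimum at the reactant end of the path; C2-C9 is 2.39 Å long (bond order 0.08), C3-O5 is 2.42 Å long (0.03).

The point at 97% of that stretch is not the path's end: its energy stands 21.0 kcal/mol above the minimum at the product end of the path. For the whole step we have a reaction energy in electronic energy between the minima at the two ends of the path at B3LYP-D3(BJ)/def2-SVP in the gas phase that comes to -7.9 kcal/mol.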